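`COc1ccc(/[CH:6]=[CH:5]\[CH2:2][O:7][C:8]#[N:1])cc1>>COc1ccc([C@@H:6]([CH:5]=[CH2:2])[N:1]=[C:8]=[O:7])cc1`

`CC(C)O/[CH:6]=[CH:5]\[CH2:2][O:7][C:8]#[N:1]>>CC(C)O[C@@H:6]([CH:5]=[CH2:2])[N:1]=[C:8]=[O:7]`

Taken from left to right as drawn, the one reaction is a [3,3]-sigmatropic rearrangement of an allylic cyanate or thiocyanate to an isocyanate or isothiocyanate and so is the other.

The 4-methoxyphenyl member and the isopropoxy member share the same labelled atoms, N1, C8, O7, C2, C5 and C6, and in each reaction one molecule stands on the left-hand side and one on the right-hand side. On the left-hand side of each, an allylic cyanate, the methylene carbon C2 bears O7, which is bonded to C8, and C8 carries N1 through a triple bond. On the right-hand side of each stands an isocyanate, with N1 attached to C6 and a terminal vinyl group made up of C5 and C2. In both reactions N1-C6 forms and O7-C2 breaks. C2-C5 rises to a double bond, and C5-C6 drops to a single bond. C8-O7 rises to a double bond, and N1-C8 drops to a double bond. The one group that is changed is the substituent on C6: a 4-methoxyphenyl ring attached through a ring carbon in the 4-methoxyphenyl member, and an isopropoxy group attached through its oxygen in the isopropoxy member. On both sides of each reaction this group sits directly on C6, an atom whose bonds change.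

Either member's reaction energy is a difference between the reactant and the product, each at its lowest located minimum: right-hand side less left-hand side; reaction energies are ranked with their signs, the more negative being the lower, and not ranked at 1.0 kcal/mol or less apart; the reaction energies compared come from the single level B3LYP-D3(BJ)/def2-SVP, for the gas phase; the four numbers rest on the structures optimised at B3LYP-D3(BJ)/def2-SVP, on which the harmonic frequencies are computed at the same level; free energy is meant at 298.15 K, with each molecule as an ideal gas at 1 atm. Taken in electronic energy, the reaction energy is -27.1 kcal/mol in the 4-methoxyphenyl member's case and -25.0 kcal/mol in the isopropoxy member's, so that the 4-methoxyphenyl member lies 2.1 kcal/mol lower. The 4-methoxyphenyl member has a reaction energy of -28.6 kcal/mol in free energy, the isopropoxy member one of -25.6 kcal/mol; the two differ by 3.0 kcal/mol, with the 4-methoxyphenyl member the lower. The difference, the isopropoxy member's reaction energy less the 4-methoxyphenyl member's, is what a formal exchange would cost or give: the isopropoxy member's reaction forwards together with the 4-methoxyphenyl member's backwards. Between electronic energy and free energy the shifts in reaction energy are -1.5 kcal/mol for the 4-methoxyphenyl member, -0.6 kcal/mol for the isopropoxy member; that takes the difference from +2.1 kcal/mol to +3.0 kcal/mol: a change of 0.9 kcal/mol. In this class, where 205 pairs of 147 reactions are counted, a pair's difference changes by a median of 0.7 kcal/mol, against 0.6 kcal/mol for a reaction energy alone, both as sizes; in eight pairs out of ten the change is 1.3 kcal/mol or less; for the 151 pairs that can be ranked in electronic energy, the ranking in free energy is the same in 121, reversed in none and too close to call in 30; that count includes this pair. If a further pair from the class is to be judged, the difference in electronic energy serves as the estimate in free energy, to within 1.3 kcal/mol eight times out of ten; the lower member stays the lower in 121 of 151 pairs that can be ranked; for a single reaction energy the median shift, 0.6 kcal/mol, is not above the 0.7 kcal/mol by which a difference changes; whether the harmonic treatment is right in itself, these counts do not say. Held against that rule, this pair's difference changes by 0.9 kcal/mol, within the rule's 1.3 kcal/mol; and the 4-methoxyphenyl member keeps the lower reaction energy from electronic energy to free energy.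

How often such an estimate holds was counted on some computed cases of the class; for further cases it may hold less often.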